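How far apart do the barriers of this step lie in two kinds of calculation on one set of geometries, and what do I allow for on a next step of the same class?

Let us start from the drawing, `C[C:6](C)=[CH:5][CH:8](C)[OH:7]>>C[C:6](C)([OH:7])/[CH:5]=[CH:8]/C`, where C6 carries two methyl groups, C5 carries one hydrogen, and C8 carries a methyl group, one hydrogen and the hydroxyl oxygen O7. The steps of one class all share one pattern of changing bonds between the same elements; in this step a carbon-oxygen bond forms, a carbon-oxygen bond breaks, a carbon-carbon single bond becomes a double bond and a carbon-carbon double bond becomes a single bond; the members are steps that start from one molecule, taken from two public data sets and computed anew. Membership goes by the changing bonds and by which of them share an atom, not by what else the molecule bears; the largest member has 10 non-hydrogen atoms.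

The reactant is a secondary allylic alcohol, with C6, C5 and C8 as a chain of three carbons and the hydroxyl group on the end carbon C8. The oxygen changes carbons along that chain: C6-O7 forms and C8-O7 breaks. In the same step C6-C5 drops to a single bond and C8-C5 rises to a double bond. At the saddle point the reacting atoms C6, C5, C8 and O7 form a ring of four atoms. The product is a tertiary allylic alcohol: C6 now bears O7 with its hydrogen, two methyl groups and C5, while C8 bears its methyl group and one hydrogen and is joined to C5 by the new double bond, drawn trans.

Counted from the minimum at the reactant end of the path: electronic energies, gas phase, geometries from B3LYP-D3(BJ)/def2-SVP throughout. This step's barrier reads 64.9 kcal/mol at B3LYP-D3(BJ)/def2-SVP and 65.0 kcal/mol at ωB97M-V/def2-TZVP, a move by +0.1 kcal/mol. Of its class 302 steps are computed alike: for them that move has a median of +0.7 kcal/mol, and eight of ten lie between -1.5 kcal/mol and +4.4 kcal/mol: this step lies inside that span. Here the allowance outweighs the class's median move, +0.7 kcal/mol; for a next step of this class computed alike, add the class's median to its barrier at B3LYP-D3(BJ)/def2-SVP and allow 3.7 kcal/mol either way for the barrier at ωB97M-V/def2-TZVP: the sum lay that near in eight of ten or more of the steps counted. This step's own barriers, 64.9 kcal/mol at B3LYP-D3(BJ)/def2-SVP and 65.0 kcal/mol at ωB97M-V/def2-TZVP, differ by 0.1 kcal/mol; the class's median added gives a sum of 65.6 kcal/mol, 0.6 kcal/mol away: within the allowance; here the barrier at B3LYP-D3(BJ)/def2-SVP taken as it is lies nearer than the sum. The 302 steps counted include this step.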